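`CC/[C:4]([CH2:9]C)=[O+:2]/[O-:8]>>CC/[C:4](=[CH:9]/C)[O:2][OH:8]`

`CC(=O)OCC/[C:4]([CH2:9]COC(C)=O)=[O+:2]/[O-:8]>>CC(=O)OCC/[C:4](=[CH:9]/COC(C)=O)[O:2][OH:8]`

Read from left to right, both reactions drawn here are of one class: each is a 1,4-shift of a hydrogen from the syn alkyl group of a carbonyl oxide to its end oxygen.

Same in both: the reacting core. The methyl member and the acetoxymethyl member each start from a carbonyl oxide, with C4 double-bonded to O2, the formal plus charge on O2 and the formal minus charge on the end oxygen O8. C4 bears two alkyl arms, and C9 is the carbon of one arm bound directly to C4. Bond changes, once for both: H9-C9 breaks and H9-O8 forms. In the same step C9-C4 rises to a double bond and C4-O2 drops to a single bond.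

The group that varies is the one on C9, the carbon that gives up H9: a plain methyl group in the methyl member, an acetoxymethyl group in the acetoxymethyl member, where a methylene carbon bound to C9 holds the oxygen of an acetate ester. So the group is attached directly to a reacting atom, and none of its own bonds forms or breaks. The second arm on C4 mirrors the C9 arm in each reactant: an ethyl group in the methyl member, and in the acetoxymethyl member a two-carbon chain ending in the same acetate ester. Each product is an alkene carrying a hydroperoxide: C4 holds O2, O2 holds O8, O8 holds the former H9, and C4 and C9 share the double bond. The formal charges are gone.

No lower barrier is named where the two lie within 1.0 kcal/mol; a barrier means, for both members, the height above the reactant at its lowest located minimum; every barrier below is computed at B3LYP-D3(BJ)/def2-SVP in the gas phase; one set of geometries, from B3LYP-D3(BJ)/def2-SVP, serves both kinds of energy, and the harmonic frequencies come from there too; a zero-point-corrected energy holds the electronic energy and the zero-point energy of the harmonic vibrations.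

In electronic energy, the methyl member has a barrier of 18.8 kcal/mol and the acetoxymethyl member one of 17.3 kcal/mol: the acetoxymethyl member has the lower one, by 1.5 kcal/mol.

In the zero-point-corrected energy the barrier is 16.4 kcal/mol for the methyl member and 14.4 kcal/mol for the acetoxymethyl member; the gap is 2.0 kcal/mol, and the lower barrier is the acetoxymethyl member's.

The change from electronic energy to the zero-point-corrected energy moves the methyl member's barrier by -2.4 kcal/mol and the acetoxymethyl member's by -2.9 kcal/mol: the gap (the acetoxymethyl member's barrier less the methyl member's) goes from -1.5 kcal/mol to -2.0 kcal/mol and so moves by 0.5 kcal/mol.

With 82 pairs of 38 reactions of this class counted, barriers move by 2.7 kcal/mol in the median, gaps by 0.2 kcal/mol, each taken without its sign; in eight of ten pairs the gap moves by 0.4 kcal/mol at most; the order that is called in electronic energy, in 54 pairs, stands in the zero-point-corrected energy in 52, is turned round in none and is too close to call in 2; this pair is among those counted.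

Should a further pair of this class come up, the estimate of the gap in the zero-point-corrected energy is the gap in electronic energy, to within 0.4 kcal/mol in eight cases of ten; a barrier by itself moves by 2.7 kcal/mol in the median, at least twice as far as a gap (0.2 kcal/mol); what is counted is how the change of the kind of energy carries through a pair, not the error of the harmonic treatment.

Worked on this pair: a move of 0.5 kcal/mol, beyond the 0.4 kcal/mol that eight of ten keep; and the order stands: the lower barrier is the acetoxymethyl member's in electronic energy and in the zero-point-corrected energy.

How often such an estimate holds was counted on some computed cases of the class; for further cases it may hold less often.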